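To get from left to right across `O=[C:5]=[CH:6]Br.COC(OC)[CH:3]=[O:2]>>COC(OC)[C@@H:3]1[C@H:6](Br)[C:5](=O)[O:2]1`, two new bonds have to be made, C6-C3 and C5-O2, and nothing has to be broken outright. Two further bonds give up one order each: C6-C5 drops to a single bond, and C3-O2 drops to a single bond.

Take the partners in turn. On one side stands the bromoketene `O=[C:5]=[CH:6]Br`. Its carbon C5 carries two double bonds, one to the unlabelled oxygen and one to C6, and C6 carries the bromine and one hydrogen. On the other side stands the aldehyde `COC([CH:3]=[O:2])OC`. Its carbon C3 is double-bonded to O2 and also carries one hydrogen and the carbon with the two methoxy groups.

Now count neighbours, atom by atom. C6 starts with three and ends with four, the new one being C3. C3 starts with three and ends with four, the new one being C6. C5 starts with two and ends with three, the new one being O2. O2 starts with one and ends with two, the new one being C5. Walking along these links gives C3, C6, C5, O2 and back to C3.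

The product `COC(OC)[C@H:3]1[O:2][C:5](=O)[C@H:6]1Br` holds a four-membered ring of three carbons and one oxygen. The unlabelled oxygen stays on C5 as a carbonyl group, so the ring is a lactone, and O2 is its ring oxygen. The bromine stays on C6, and the carbon with the two methoxy groups stays on C3. C3 and C6 each end with four different neighbours, and the product is drawn with both as defined stereocentres. The calculation treats all of this as a single step with one saddle point.

Energies are electronic, at B3LYP-D3(BJ)/def2-SVP; the barrier is counted from the complex of the two partners; each number in a solvent rests on single points at the gas-phase geometries and is set against the gas phase; 0.5 kcal/mol or less counts as about the same. In the calculation, closing this ring meets a barrier of 23.6 kcal/mol in the gas phase. The conductor-like model lowers the barrier by 0.8 kcal/mol in acetonitrile and lowers it by 0.4 kcal/mol in toluene: the second counts as about the same as in the gas phase. SMD lowers the barrier by 1.3 kcal/mol in acetonitrile and lowers it by 0.7 kcal/mol in toluene. For each solvent the two continuum models, the conductor-like one and SMD, give barriers within 0.5 kcal/mol of each other. The charges are IAO charges. The labelled atoms are, as drawn, the aldehyde carbon C3, the aldehyde oxygen O2 and the two ketene carbons C5 and C6, and at them C6-C3 and C5-O2 form, and C6-C5 and C3-O2 each drop to a single bond. At the transition state the labelled atoms bear about as much charge, signs aside, as at the reactant end of the path. Take 100 steps computed alike whose labelled atoms bear about as much charge, signs aside, at the transition state: acetonitrile in the conductor-like model lowers the barrier in 51 of them, leaves it about the same in 33 and raises it in 16; this step is among the 51 with the lower barrier; in SMD acetonitrile lowers this step's barrier.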